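`C[N-:6][N+:7]#[C:4]c1ccccc1.[CH2:8]=[O:1]`

Student: How far along its path does the saddle point of this step lie, and does the step go with its class?

Tutor: The ring of atoms in which the bonds change has five members at the saddle point: N6, N7, C4, O1 and C8. They come from the two molecules of this reaction: `C[N-:6][N+:7]#[C:4]c1ccccc1.[CH2:8]=[O:1]>>C[N:6]1[N:7]=[C:4](c2ccccc2)[O:1][CH2:8]1`.

As drawn, from left to right, this step is a 1,3-dipolar cycloaddition of a nitrile imine to a carbonyl group.

Take the larger molecule on the left, `C[N-:6][N+:7]#[C:4]c1ccccc1`, and read along its chain one atom at a time. A methyl group sits on N6, and N6 carries the negative formal charge. N6 is joined to N7, which carries the positive formal charge. N7 is joined by a triple bond to C4, and C4 carries a phenyl group. So each end of the chain N6, N7, C4 bears one substituent: the methyl group at N6 and the phenyl group at C4.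

Now take the other molecule, `[CH2:8]=[O:1]`, which is formaldehyde. C8 is joined to O1 by a double bond and carries two hydrogens and no other group. O1 carries no substituent at all.

Next, look at the product, `C[N:6]1[CH2:8][O:1][C:4](c2ccccc2)=[N:7]1`, and walk round its ring: N6, N7, C4, O1, C8, and back to N6. That is a ring of five atoms, and two bonds form to close it. C4-O1 is a new bond, from the carbon that bears the phenyl group to the oxygen of formaldehyde. N6-C8 is a new bond, from the nitrogen that bears the methyl group to the carbon of formaldehyde.

Two of the old bonds change as drawn. C4-N7 drops to a double bond, and O1-C8 drops to a single bond. N6-N7 is drawn as a single bond on both sides of the arrow. The formal charges on N6 and N7 are absent from the product as drawn.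

In the product, C4 bears the phenyl group and O1, N6 bears the methyl group, and C8 is a methylene group between O1 and N6.

At B3LYP-D3(BJ)/def2-SVP in the gas phase: electronic energies, counted from the complex of the two partners; a bond's progress is the share made of its change in Wiberg bond order between the path's two ends. 5.4 kcal/mol is the barrier, -50.1 kcal/mol the reaction energy. At the saddle point C4-O1 measures 2.24 Å (bond order 0.18) and N6-C8 measures 2.09 Å (bond order 0.35). 25%: so far, on the mean, the two forming bonds have come at the saddle point; over 54 steps of the class, computed alike, the median is 26%, and the middle eight tenths run from 25% to 29%: this step lies at the lower edge of that span, within a point of its end. Of these steps the half with a reaction energy of -42.9 kcal/mol or under has its saddle points at a median of 26%, the other half at 27%: within a point of each other: in this class the two halves do not part; this step is of the more downhill half. Taken class by class, 154 classes computed alike: the classes' saddle points lie at a median of 26% in the third with the most downhill median reaction energies (-108.0 kcal/mol to -35.0 kcal/mol), 39% in the middle third, 51% in the third at the uphill end (-10.0 kcal/mol to +38.3 kcal/mol); this step's class, at -42.9 kcal/mol, belongs to the first third; for related steps textbooks know this direction, the more downhill the earlier the saddle point, as the Hammond postulate. On a next step of this step's class allow for 3 points to either side of the class's median: eight of ten or more of its steps lie within that. B3LYP-D3(BJ)/def2-SVP puts this step's reaction energy too high: on the same geometries ωB97M-V/def2-TZVP gives -59.1 kcal/mol. At ωB97M-V/def2-TZVP the median reaction energy for this step's class would be about -51 kcal/mol in place of -42.9 kcal/mol.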